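A: The forecaster had the structures, the bonds that change, the level and the medium, and it had no number from the calculation. The step it saw is `C[C:8](N)(N)[CH2:5][OH:1]>>C[CH:8](N)N.[O:1]=[CH2:5]`.

B: What can be read off that drawing?

A: C8 carries a methyl group, two amino groups and C5. C5 carries O1, and O1 carries H1. C8-H1 forms, O1-H1 breaks and C8-C5 breaks, while C5-O1 rises to a double bond. The fragment holding C5 and O1 is formaldehyde. H1, O1, C5 and C8 are the four atoms of the ring at the transition state.

B: What did the forecaster make of that ring?

A: The forecaster reasoned that the hydrogen shift would be a hard one. It argued that the hydrogen would have to travel between two atoms separated by C5. The forecaster expected poor orbital overlap for the shift once the carbon-carbon bond was partly broken.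

B: Was anything expected to help?

A: The two amino groups should help somewhat. The forecaster reasoned that their lone pairs would stabilise the electron deficiency developing on C8. It concluded that the barrier would be high but short of extreme.

B: And the look of the saddle point?

A: The forecaster expected C8-C5 to be clearly stretched. It expected H1 to sit about midway between O1 and C8, with O1-H1 stretched too. The forecaster judged that all the bond changes would be partly advanced, so it expected a central transition state.

B: Then to the calculation. How are its energies counted?

A: Energies are given in electronic energy at ωB97M-V/def2-TZVP//B3LYP-D3(BJ)/def2-SVP in the gas phase, unless something else is named, and a barrier is counted from the minimum at the reactant end of the path.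

B: How high is the climb?

A: The calculation arrives at a barrier of 93.0 kcal/mol in electronic energy above the minimum at the reactant end of the path at ωB97M-V/def2-TZVP//B3LYP-D3(BJ)/def2-SVP in the gas phase. The blind forecast of 70.0 kcal/mol for the barrier in electronic energy above the minimum at the reactant end of the path at ωB97M-V/def2-TZVP//B3LYP-D3(BJ)/def2-SVP in the gas phase was 23.0 kcal/mol too low.

B: How do the two ends of the path compare?

A: The step comes with a reaction energy of 17.6 kcal/mol in electronic energy between the minima at the two ends of the path at ωB97M-V/def2-TZVP//B3LYP-D3(BJ)/def2-SVP in the gas phase.

B: Now the bond from oxygen to the migrating hydrogen.

A: The optimised structures take it from O1-H1 at 0.97 Å at the reactant end of the path to O1-H1 at 1.33 Å at the transition state. The forecast of 1.30 Å for O1-H1 was 0.03 Å too short, which counts as a hit.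

B: The carbon-carbon bond?

A: Here the optimised structures show C8-C5 at 1.54 Å at the reactant end of the path and C8-C5 at 2.07 Å at the transition state. The forecast of 2.05 Å for C8-C5 was 0.02 Å too short, which counts as a hit.

B: And the new bond to the hydrogen?

A: The computed values are C8-H1 at 1.44 Å and C8-H1 at 1.11 Å at the product end of the path.

B: Lengths are one measure. What do the bond orders say?

A: Bond orders are Wiberg bond orders in the IAO basis and charges are IAO charges, at B3LYP-D3(BJ)/def2-SVP. The computed structure has C8-H1 with a bond order of 0.21 at the transition state, O1-H1 with a bond order of 0.24 and C8-C5 with a bond order of 0.38. The bond order of C8-C5 at the transition state, 0.38, is larger than that of O1-H1, 0.24. For the carbon-oxygen bond the calculation has C5-O1 with a bond order of 1.13 at the transition state.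

B: How far has each bond come as a share of its whole change?

A: O1-H1 has made 72% of its change in bond order, and C8-C5 has made 60% of its change in bond order. C8-H1 has made 23% of its change in bond order. At the transition state, C8-H1 is less advanced than O1-H1, and C8-C5 is further along than C8-H1 at the transition state.

B: And the balance over all three?

A: On average the three forming and breaking bonds stand at 52% of their change in bond order at the transition state, with a synchronicity of 0.72 at the transition state. The path runs in one stage. The blind forecast that the transition state would be central holds: the transition state is central.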